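The forecaster saw the two drawn structures, the bonds that change, the level and the medium of the calculation; it saw no energy, no length and no bond order. The reactant is `C[C:9](=O)[N:6](C)/[C:7](O)=[CH:1]\N` and the product is `C[C:9](=O)[CH:1](N)/[C:7](O)=[N:6]/C`. In the reactant the acetyl carbon C9 is bonded to the nitrogen N6, which also carries a methyl group and is joined to C7. C7 bears a hydroxyl group and is doubly bonded to C1, and C1 carries an amino group. In the product the acetyl group stands on C1. The change can be read off the drawings: C9-C1 forms, N6-C9 breaks, C7-C1 drops to a single bond, and N6-C7 rises to a double bond. The atoms C9, N6, C7 and C1 are the four that take part, so the acetyl group has to pass from one end of a chain of three atoms to the other.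

The forecaster reasoned that C1 should attack the acetyl carbon readily, since the amino group on C1 was mistakenly thought to raise the electron density there; that group in fact enriches the far carbon of the double bond, C7. It reasoned that the hydroxyl group on C7 and the methyl group on N6 would help the remaining fragment take up the relocated double bond. Against this the forecaster thought that giving up the amide bonding between N6 and C9 would be costly, and that closing a small ring of reacting atoms would cost further energy. The forecaster judged that lone pairs on the carbonyl oxygen and on N6 could spare the ring the worst of the penalty of a cyclic shift of four electrons. From this balance it expected a barrier that would be demanding but passable. For the geometry the forecaster argued that breaking and making should be coupled within one frame, so that both bonds would be stretched to a like degree. It expected the new carbon-carbon contact to be somewhat longer than the breaking carbon-nitrogen bond, since it thought carbon-carbon bonds are the longer kind. The forecaster assumed that exchanging an amide for a ketone and an imidic acid would be close to thermoneutral, so that the saddle point should lie centrally on the path.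

The located saddle point has the reacting atoms in a ring of four atoms and a single imaginary frequency of 446i cm-1. Within that mode, C9-C1 makes up 93% of the stretching of the two forming and breaking bonds in the imaginary mode. The new bond comes first in the geometry: the optimised structure has a C9-C1 distance of 2.02 Å at the transition state, against a C9-C1 distance of 1.55 Å at the product end of the path. The blind forecast of 2.10 Å for C9-C1 at the transition state was 0.08 Å too long, which counts as a hit. The bond from the nitrogen to the acetyl carbon starts from an N6-C9 distance of 1.39 Å at the reactant end of the path, and the saddle point shows an N6-C9 distance of 1.54 Å at the transition state. For this second length, the forecast of 1.92 Å for N6-C9 was 0.38 Å too long.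

How far the bonding has changed is a matter of bond orders; bond orders are Wiberg bond orders in the IAO basis and charges are IAO charges, at B3LYP-D3(BJ)/def2-SVP. The two bonds to the migrating carbon show a bond order of 0.46 for C9-C1 at the transition state and a bond order of 0.79 for N6-C9. The backbone of the fragment shows a bond order of 1.47 for N6-C7 and a bond order of 1.13 for C7-C1. In terms of progress, C9-C1 stands at 49% of its change in bond order, while N6-C9 stands at 32% of its change in bond order. Over both, the two forming and breaking bonds have made 40% of their change in bond order on average. On the place of the saddle point along the path, the blind forecast that the transition state would be central holds: the saddle point is central.

The energies remain, and their convention is fixed here: what follows is electronic energy at ωB97M-V/def2-TZVP on geometries from B3LYP-D3(BJ)/def2-SVP in the gas phase wherever nothing else is named, with each barrier counted from the minimum at the reactant end of the path. The two ends of the path are separated by a -5.8 kcal/mol reaction energy in electronic energy between the minima at the two ends of the path at ωB97M-V/def2-TZVP//B3LYP-D3(BJ)/def2-SVP in the gas phase. At this level the reaction is more downhill than the nearly thermoneutral exchange that the forecaster assumed. One other functional on the same geometries yields a barrier of 45.4 kcal/mol in electronic energy above the minimum at the reactant end of the path at M06-2X/def2-TZVP//B3LYP-D3(BJ)/def2-SVP in the gas phase. The climb from the reactant to the ring of four atoms comes out as a barrier of 43.3 kcal/mol in electronic energy above the minimum at the reactant end of the path at ωB97M-V/def2-TZVP//B3LYP-D3(BJ)/def2-SVP in the gas phase. The blind forecast of 33.0 kcal/mol for the barrier in electronic energy above the minimum at the reactant end of the path at ωB97M-V/def2-TZVP//B3LYP-D3(BJ)/def2-SVP in the gas phase was 10.3 kcal/mol too low.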